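In `C[C:10](=[O:3])[CH:4]=[C:8]=[O:9].C[C:6](c1cc(F)cc(F)c1)=[O:5]>>C[C:10]1=[CH:4][C:8](=[O:9])[O:5][C@@:6](C)(c2cc(F)cc(F)c2)[O:3]1` the bonds to be made are O3-C6 and C8-O5, and no bond breaks outright. The step drawn here, read from left to right, is a [4+2] cycloaddition of an alpha-oxoketene with a carbonyl compound to a 1,3-dioxin-4-one.

Which atoms does the ketene bring? `C[C:10](=[O:3])[CH:4]=[C:8]=[O:9]` offers a chain of four reacting atoms: O3, C10, C4 and C8. O3 is doubly bonded to C10, which carries a methyl group and is singly bonded to C4. C4 bears one hydrogen and is doubly bonded to C8. C8 is also doubly bonded to O9, so it is the central carbon of the ketene unit.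

And the partner? `C[C:6](c1cc(F)cc(F)c1)=[O:5]` offers two reacting atoms, C6 and O5, joined by a double bond. C6 carries a methyl group and a phenyl ring. That ring has two fluorine atoms, each meta to the ring carbon bonded to C6.

What becomes of the bonds already there? In the ketene, O3-C10 drops to a single bond, C10-C4 rises to a double bond, and C4-C8 drops to a single bond. In the ketone, C6-O5 drops to a single bond. The drawing shows C8 and O9 doubly bonded on each side of the arrow.

What is new in `C[C:10]1=[CH:4][C:8](=[O:9])[O:5][C@@:6](C)(c2cc(F)cc(F)c2)[O:3]1`? It has a six-membered ring of O3, C10, C4, C8, O5 and C6. C6 now bears two ring oxygens, the methyl group and the fluorinated phenyl ring, and it is drawn as a stereocentre of one configuration.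

Geometries from B3LYP-D3(BJ)/def2-SVP; on them electronic energies in the gas phase, barriers from the complex of the two partners. From the separated molecules this step's barrier at B3LYP/def2-SVP reads 5.6 kcal/mol; they first bind to a complex 2.0 kcal/mol below them, and from that complex the barriers here are counted. The depth of the complex is no sharp number here: in a double-zeta basis close partners borrow each other's basis functions, and that lowers both the complex and the transition state by a few kcal/mol against the separated molecules.

At B3LYP/def2-SVP this step's barrier is 7.6 kcal/mol, at B3LYP-D3(BJ)/def2-SVP 8.8 kcal/mol: a move by +1.2 kcal/mol. The class's own record, 248 steps computed alike: a median move of -0.7 kcal/mol, eight of ten from -1.7 kcal/mol to +1.4 kcal/mol: this step lies inside that span. A next step of this class computed alike: its barrier at B3LYP/def2-SVP plus the class's median, give or take 2.1 kcal/mol, is what to expect at B3LYP-D3(BJ)/def2-SVP: it held in eight of ten or more of these steps. For this step the sum is 6.9 kcal/mol and the barrier at B3LYP-D3(BJ)/def2-SVP 8.8 kcal/mol: 1.9 kcal/mol apart, within the allowance; taken as it is, the barrier at B3LYP/def2-SVP misses that at B3LYP-D3(BJ)/def2-SVP by 1.2 kcal/mol; this step is itself among the 248 steps counted.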